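`O=[N+]([O-])/[C:4](=[CH:8]/[CH:5]=[CH2:3])[CH:9]=[CH2:2]`

Note for later, straight from the drawing: the nitro group sits on C4, and everything else on the reacting chain is hydrogen, in `O=[N+]([O-])/[C:4](=[CH:8]/[CH:5]=[CH2:3])[CH:9]=[CH2:2]>>O=[N+]([O-])[C:4]1=[CH:9][CH2:2][CH2:3][CH:5]=[CH:8]1`. As drawn, from left to right, this step is a 6 pi electrocyclic ring closure.

The reactant is an open chain of six carbons, a nitro-substituted hexatriene, and its carbons run C2, C9, C4, C8, C5, C3. Three double bonds lie along that chain: C9-C2, C8-C4 and C3-C5. Two single bonds link them: C4-C9 and C5-C8. C4 is an inner carbon of the chain and bears no hydrogen. Its third substituent is the nitro group, bonded through nitrogen. That nitrogen carries a formal positive charge, and one of its two oxygens carries a formal negative charge. C9, C8 and C5 bear one hydrogen each. The two chain ends, C2 and C3, are methylene ends with two hydrogens each and no other group. As drawn, the C8-C4 double bond has C5 and C9 on the same side.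

Now the bonds. One bond forms: C3-C2, between the two methylene ends, and it closes the chain into a ring. No bond breaks outright. C3-C5 drops to a single bond. C8-C4 drops to a single bond. C9-C2 drops to a single bond. C5-C8 rises to a double bond. C4-C9 rises to a double bond.

The product is a nitrocyclohexadiene, a six-membered ring in which C2 and C3 are neighbouring ring methylene groups and the nitro group stays on C4.

Both barriers count from the reactant at its lowest located minimum, at B3LYP-D3(BJ)/def2-SVP, with geometries and harmonic frequencies of that level, as an ideal gas at 298.15 K and 1 atm; in this class one molecule passes through the saddle point. From electronic to Gibbs free energy a barrier adds three changes: zero-point energy, thermal enthalpy, and entropy times minus the temperature. This reaction's barrier: 23.7 kcal/mol in electronic energy, 24.5 kcal/mol in free energy; the correction is +0.8 kcal/mol. The entropy term alone comes to +1.9 kcal/mol: a single molecule keeps its translation and nearly all its rotation on the way to the saddle point. In the 173 reactions counted for this class the median correction is +0.8 kcal/mol, four in five from 0.0 kcal/mol to +1.3 kcal/mol; here it lies inside that range. Among these reactions a correction of +0.8 kcal/mol brought the electronic barrier to the one in free energy, within a margin of 0.8 kcal/mol, in at least four cases in five. Here: 24.5 kcal/mol by the sum, 24.5 kcal/mol by the calculation: 0.0 kcal/mol apart, inside the margin.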